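The bonds to make and break, named by their atom labels, come straight from this drawing: `[H]/[O+:7]=[C-:3]\[CH:2](C)[C:9](=O)C(C)C>>CC(C)[C:9](=O)/[C:3]([OH:7])=[CH:2]\C`. In this step, as in every member of its class, a carbon-carbon bond forms, a carbon-carbon bond breaks, a carbon-carbon single bond becomes a double bond and a carbon-oxygen double bond becomes a single bond; the members are steps that start from one molecule, all from a public data set and recomputed here. The class takes in which changing bonds share an atom and leaves out all else in a structure; in size the members go up to 10 non-hydrogen atoms.

The starting material is one open-chain molecule. C3 is drawn with a formal minus charge, carries no hydrogen and has two neighbours, C2 and O7. O7 has a formal plus charge and one hydrogen, and it is double-bonded to C3. C2 is a saturated carbon with four neighbours: C3, C9, a methyl group and one hydrogen. C9 is a ketone carbon, bonded to its carbonyl oxygen, an isopropyl group and C2. The acyl group built on C9 has to shift from C2 to the neighbouring C3: C9-C3 forms and C9-C2 breaks. In the same step, C3-O7 drops to a single bond and C3-C2 rises to a double bond. At the saddle point, three of the four labelled atoms form a ring, and the other labelled atom lies outside it. The product is an enol that carries a ketone: C3 now bears a hydroxyl group, the acyl group and a double bond to C2, and both formal charges are gone.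

On geometries from B3LYP-D3(BJ)/def2-SVP throughout: electronic energies in the gas phase, with barriers from the minimum at the reactant end of the path. This step's barrier reads 16.4 kcal/mol at B3LYP/def2-SVP and 16.7 kcal/mol at B3LYP-D3(BJ)/def2-SVP, a move by +0.3 kcal/mol. Eight of ten of the 62 steps of its class computed alike show a move between -0.1 kcal/mol and +0.5 kcal/mol, with a median of +0.1 kcal/mol: this step lies inside that span. The class's median move is small, +0.1 kcal/mol, so it is the allowance that counts; what carries over to a next step computed alike is the barrier at B3LYP/def2-SVP plus the class's median, with an allowance of 0.4 kcal/mol, as an estimate of the barrier at B3LYP-D3(BJ)/def2-SVP: of the steps counted, eight of ten or more bear that out. With nothing added this step's barriers at B3LYP/def2-SVP and at B3LYP-D3(BJ)/def2-SVP lie 0.3 kcal/mol apart; adding the median gives 16.5 kcal/mol and leaves 0.2 kcal/mol: within the allowance. This step is itself among the 62 steps counted.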